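`[CH3:3][OH:9].C/[N:8]=[CH:6]/CCc1ccccc1>>[CH2:3]=[O:9].C[NH:8][CH2:6]CCc1ccccc1`

`[CH3:3][OH:9].CC(C)(C)C/[CH:6]=[N:8]/C>>[CH2:3]=[O:9].CC(C)(C)C[CH2:6][NH:8]C`

The pair shown is made of two reactions of a single class: each time, from left to right as drawn, an uncatalysed transfer of two hydrogens from an alcohol to an imine.

One group is changed between the two structures: the benzyl member has a benzyl group where the tert-butyl member has a tert-butyl group. On the left-hand side of each reaction stand methanol and an imine with a methyl group on N8 and a carbon chain on C6. On the right-hand side stand formaldehyde and a secondary amine; methanol and formaldehyde are common to both members. Two bonds are new on the right-hand side of both reactions: H3-C6 and H9-N8. Two bonds of the left-hand side are gone: H3-C3 and O9-H9. C3-O9 rises to a double bond, and C6-N8 drops to a single bond. In the imine of each member, C6 is bonded to a methylene carbon, and the changed group is attached to that methylene carbon. The changed group stands on none of the atoms whose bonds change and next to none of them: one methylene carbon lies between it and C6. The amine has the same connection, with C6 now a methylene carbon itself, and the changed group has this place on both sides.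

Lower means more negative or less positive, and a lower member is named only where the two differ by more than 1.0 kcal/mol; the reaction energies compared are electronic ones, for the gas phase; either member's reaction energy is a difference between the separate, relaxed molecules of the two sides: right-hand side less left-hand side; at neither level is a structure relaxed again: reactants and products stand as optimised at B3LYP-D3(BJ)/def2-SVP. At B3LYP/def2-SVP, -0.9 kcal/mol is computed as the reaction energy of the benzyl member, 1.2 kcal/mol as that of the tert-butyl member; the two differ by 2.1 kcal/mol, with the benzyl member the lower. The benzyl member has a reaction energy of -0.9 kcal/mol at B3LYP-D3(BJ)/def2-SVP, the tert-butyl member one of 0.0 kcal/mol, 0.9 kcal/mol from each other: no lower member is named. On paper, the tert-butyl member's reaction forwards and the benzyl member's backwards add up to an exchange, whose energy is the tert-butyl member's reaction energy less the benzyl member's. The benzyl member's reaction energy shifts by 0.0 kcal/mol between B3LYP/def2-SVP and B3LYP-D3(BJ)/def2-SVP; the tert-butyl member's shifts by -1.2 kcal/mol; that takes the difference from +2.1 kcal/mol to +0.9 kcal/mol: a change of 1.2 kcal/mol. The count for this class covers 169 pairs built from 157 reactions: this change of level shifts a reaction energy by 0.5 kcal/mol and the difference within a pair by 0.2 kcal/mol, median sizes; in eight pairs out of ten the difference changes by at most 0.6 kcal/mol; a lower member can be named at B3LYP/def2-SVP in 117 pairs: at B3LYP-D3(BJ)/def2-SVP the same member is lower in 109, the other in none, and the call is too close in 8; this pair was itself counted for the class. Given a further pair from this class, the difference at B3LYP/def2-SVP is kept as the estimate at B3LYP-D3(BJ)/def2-SVP, with 0.6 kcal/mol either way covering eight cases out of ten; in 109 of the 117 ranked pairs the lower member stays the same; for a single reaction energy the median shift is 0.5 kcal/mol: at least twice a difference's 0.2 kcal/mol; the accuracy of either level is not what these counts test. The rule, applied to this pair, misses by 1.2 kcal/mol, outside the 0.6 kcal/mol allowed; at B3LYP/def2-SVP the lower reaction energy belongs to the benzyl member; at B3LYP-D3(BJ)/def2-SVP the call is too close.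

How often such an estimate holds was counted on some computed cases of the class; for further cases it may hold less often.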